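`N#C[C:4]#[N+:6][O-:5].c1coc([CH:2]=[S:8])n1`

What does replacing the vinyl group on C4 of the nitrile oxide by a cyano group do to the barrier and to the transition state of its cycloaddition with a thioaldehyde?

Both reactions keep the same thioaldehyde, `c1coc([CH:2]=[S:8])n1`, and the same reacting chain C4, N6, O5 in the nitrile oxide. In the cyano reaction, `N#C[C:4]#[N+:6][O-:5].c1coc([CH:2]=[S:8])n1>>N#C[C:4]1=[N:6][O:5][C@H:2](c2ncco2)[S:8]1`, C4-S8 and O5-C2 form, S8-C2 drops to a single bond, C4-N6 drops to a double bond and a ring of five atoms closes; the vinyl reaction makes the same changes. The one difference is the group on C4: a cyano group in `N#C[C:4]#[N+:6][O-:5]`, a vinyl group in `C=C[C:4]#[N+:6][O-:5]`. C4 gains a bond in the step, and the varied group sits directly on that atom. O5, the other end of the nitrile oxide, lies two bonds away from C4, across N6.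

How high is each barrier? Does the group act on the new bond at its own atom, C4-S8, on O5-C2, or on both?

For the energies, the level is ωB97M-V/def2-TZVP//B3LYP-D3(BJ)/def2-SVP in the gas phase, the energies are given in electronic energy and a barrier is counted from the separated molecules, unless something else is named. Going from the vinyl member to the cyano member raises the barrier in electronic energy above the separated molecules at ωB97M-V/def2-TZVP//B3LYP-D3(BJ)/def2-SVP in the gas phase by 3.6 kcal/mol, from 2.8 kcal/mol to 6.4 kcal/mol.

Now to the two transition states. The bond orders are of Wiberg's kind, in the IAO basis, at B3LYP-D3(BJ)/def2-SVP, and the transition state is early in both members. How long are the two forming bonds there? The optimised structures have lengths of 2.38 Å for C4-S8 and 2.43 Å for O5-C2 at the transition state of the vinyl member and lengths of 2.36 Å for C4-S8 and 2.55 Å for O5-C2 at the transition state of the cyano member. Start with C4-S8, the bond on the atom that carries the group: the two members are about the same in the C4-S8 distance and the mean share of their change in bond order that the two forming bonds have made, all at the transition state. Then O5-C2, the bond at the other end: O5-C2 at the transition state of the cyano member, 2.55 Å, is longer than that bond at the transition state of the vinyl member, 2.43 Å.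

Which of the two new bonds has come further in the cyano member? At the transition state of the cyano member, O5-C2 is less advanced than C4-S8. How evenly do the two bonds change? The synchronicity at the transition state of the cyano member, 0.67, is smaller than that at the transition state of the vinyl member, 0.77. And where does the step end? The reaction energy in electronic energy between the separate, relaxed molecules of the two sides at ωB97M-V/def2-TZVP//B3LYP-D3(BJ)/def2-SVP in the gas phase for the vinyl member, -44.4 kcal/mol, and that for the cyano member, -44.3 kcal/mol, are about the same.

Does the barrier go along with the O5-C2 distance at the transition state in this pair?

In this pair the lower barrier in electronic energy above the separated molecules at ωB97M-V/def2-TZVP//B3LYP-D3(BJ)/def2-SVP in the gas phase goes with the shorter O5-C2 distance at the transition state.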